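`c1cc([C:5](c2ccoc2)=[O+:1][O-:2])co1.C[NH:8]C`

C5-N8 and O2-H8 have to be made and N8-H8 has to be broken, all three read straight off `c1cc([C:5](c2ccoc2)=[O+:1][O-:2])co1.C[NH:8]C>>C[N:8](C)[C:5](c1ccoc1)(c1ccoc1)[O:1][OH:2]`.

As drawn, from left to right, this step is an addition of an N-H bond across a carbonyl oxide.

Two molecules stand on the left, one on the right. The left-hand carbonyl oxide has C5 as its carbon: two furan rings are attached to it, each through a ring carbon that has no bond to the ring oxygen, and C5 has a double bond to O1. O1 bears the formal positive charge. O2 is the terminal oxygen, bears the formal negative charge and has no hydrogen. The other molecule is dimethylamine, a secondary amine: N8 carries two methyl groups and H8, and it has no formal charge.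

Now the right-hand side, one neutral molecule with no formal charges anywhere. N8 is a tertiary amine nitrogen here, its third substituent being C5, and the former H8 is bonded to O2. C5-O1 drops to a single bond. C5 has four single bonds: one to N8, one to O1, one to each furan ring. It is a saturated carbon carrying both an amine nitrogen and an oxygen. The oxygen pair O1 and O2, with H8 at its end, is a hydroperoxide group.

In this class two molecules become one; each reaction energy is the difference between the separate, relaxed molecules of the two sides: what the product side has, less what the reactant side has; energies, geometries and harmonic frequencies alike come from B3LYP-D3(BJ)/def2-SVP, gas phase; free energies are for ideal gases at 298.15 K, each species at 1 atm; the entropy term of a correction is minus that temperature times the change of entropy, so a loss of entropy gives it a plus sign.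

For this step the calculation gives a reaction energy of -32.0 kcal/mol in electronic energy and of -16.8 kcal/mol in free energy: its correction is +15.2 kcal/mol.

+13.2 kcal/mol is the entropy term by itself: two freely moving molecules have become one, which trades translation and rotation for vibration; the rest of the correction, +2.0 kcal/mol, is zero-point energy and thermal enthalpy.

Over all 30,148 computed steps in which two molecules become one, whatever their class, none larger than 28 non-hydrogen atoms, the correction has a median of +18.1 kcal/mol, and four in five lie between +16.0 kcal/mol and +19.8 kcal/mol; so the rule by the count of molecules reads, for a step of no known class: its electronic reaction energy plus 18.1 kcal/mol, with 2.1 kcal/mol as the margin. The margin is too narrow for some kinds of joining, though, whose correction is only about 15 kcal/mol.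

In this class by itself 41 steps are counted: a median correction of +15.8 kcal/mol, with four in five from +13.9 kcal/mol to +17.2 kcal/mol; this step's own correction lies inside that range.

For a further step of the class: add 15.8 kcal/mol to its electronic reaction energy to obtain the one in free energy; margin 1.9 kcal/mol, and at least four in five of the counted corrections lie that near the median; neither margin says how accurate a reaction energy is at this level: each measures the spread of the correction.

For this step the count of molecules alone leads to -13.9 kcal/mol, the calculation to -16.8 kcal/mol: a gap of 2.9 kcal/mol, outside the count's margin of 2.1 kcal/mol.

The class's rule, worked likewise: -32.0 kcal/mol plus 15.8 kcal/mol gives -16.2 kcal/mol, and that lies 0.6 kcal/mol from the computed -16.8 kcal/mol, inside the class's margin of 1.9 kcal/mol; here the class's rule comes nearer.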